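I read the drawing before anything else. The reactant is `O=[C:9](C[CH:5](O)[CH:3]=O)[OH:2]`. C9 is the acid carbon. It bears a carbonyl oxygen, the hydroxyl oxygen O2 and a methylene group. That methylene group joins C9 to C5. C5 bears a hydroxyl group of its own and the formyl carbon C3.

Now the products: `O=[C:9]1C[CH:5]1O` and `O=[CH:3][OH:2]`. I compare the two sides. C5-C9 forms and a three-membered ketone ring closes. C3-O2 forms and gives formic acid. C5-C3 breaks. C9-O2 breaks. So two bonds form and two break. At the saddle point the reacting atoms form a ring of four atoms.

What would one expect from the structures alone? The forecaster reasoned that breaking two sigma bonds and making two in so tight an array, with no hydrogen shuttle to help, should be costly. It reasoned that the small ketone ring should make the product side costly too, so the barrier should be very high. The forecaster pictured C3 as an electrophilic carbonyl carbon that the lone pairs of O2 could attack readily. It therefore expected C3-O2 to be close to a full bond at the saddle point. The forecaster thought that closing C5-C9 should be the hard part, since C5 would have to take on carbanion-like character and the angle at the methylene carbon would have to compress. It expected C5-C9 to be long at the saddle point, and it expected C3-O2 to be the further along of the two.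

The RGD1 data set reports no path followed from this saddle point at a DFT level; it assigned the saddle point to this reaction with a trained classifier. The saddle point and the energies are the set's: electronic energies at B3LYP-D3/TZVP in the gas phase, each side as the set optimised it, each molecule on its own. Ours, at B3LYP-D3(BJ)/def2-SVP on the set's geometries, are the bond orders (Wiberg, IAO basis) and the IAO charges.

I take the geometry next. The optimised saddle point has 1.72 Å for C5-C9 and 1.64 Å for C3-O2 and 2.31 Å for C5-C3 and 1.65 Å for C9-O2 at the transition state. On the ring-closing bond, the forecast of 2.05 Å for C5-C9 is 0.33 Å longer than the calculated value. The forecast of 1.55 Å for C3-O2 is 0.09 Å shorter than the calculated value and counts as a hit.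

How far has each forming bond come? In shares of bond-order change, C5-C9 has made 60% of its change in bond order, and C3-O2 has made 51% of its change in bond order. As to these two bonds, the blind forecast that C3-O2 would be further along than C5-C9 at the transition state has the numbers leaning against it: they put C5-C9 ahead, though not by enough on every measure for a firm call. I set the breaking carbon-carbon bond beside the new carbon-oxygen bond: at the transition state, C3-O2 is less advanced than C5-C3.

Where does the saddle point stand between the two sides? Here the transition state is central.

Now the energies. The calculation finds a barrier of 96.0 kcal/mol above the reactant. For that height, the blind forecast of 90.0 kcal/mol for the barrier lies 6.0 kcal/mol under the calculated value. Comparing the two sides yields a reaction energy that comes to 56.6 kcal/mol. The way back has a reverse barrier of 39.3 kcal/mol above the separate products.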